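In the reaction `C/[CH:2]=[CH:5]/[CH-:4][N+:1]#[C:8]C1CCCC1>>C[C@@H:2]1[CH:5]=[CH:4][N:1]=[C:8]1C1CCCC1`, a methyl group sits on C2 and a cyclopentyl group on C8, while the formal negative charge stands on C4 and the formal positive charge on N1. The step drawn here, read from left to right, is a 1,5-electrocyclisation of a C-vinyl nitrile ylide. The open chain runs from C2 through C5 and C4 to N1 and on to C8, so joining the two ends of this chain gives a ring. C8-C2 forms as the new bond; C5-C2 drops to a single bond and C4-C5 rises to a double bond. C8-N1, drawn triple on the left, is drawn double on the right. The product is a five-membered ring that holds one nitrogen atom and carries no formal charge.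

The saddle point of this closure and the minima on both sides were optimised at B3LYP-D3(BJ)/def2-SVP; each other level is a single point on those structures. How high is the barrier, and how far does it differ from level to level? What reaction energy stands beside it at each level? Unless the sentence names something else, read every energy as electronic energy at B3LYP-D3(BJ)/def2-SVP in the gas phase and every barrier as measured from the reactant at its lowest located minimum. On the optimised structures the calculation gives a 13.4 kcal/mol barrier above the reactant at its lowest located minimum, in electronic energy at B3LYP-D3(BJ)/def2-SVP in the gas phase, alongside a reaction energy of -37.7 kcal/mol between the reactant and the product, each at its lowest located minimum, in electronic energy at B3LYP-D3(BJ)/def2-SVP in the gas phase.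

The basis set comes next, with the functional held. One single point gives a 12.6 kcal/mol barrier above the reactant at its lowest located minimum, in electronic energy at B3LYP-D3(BJ)/6-31G(d)//B3LYP-D3(BJ)/def2-SVP in the gas phase, alongside a reaction energy of -39.5 kcal/mol between the reactant and the product, each at its lowest located minimum, in electronic energy at B3LYP-D3(BJ)/6-31G(d)//B3LYP-D3(BJ)/def2-SVP in the gas phase. From B3LYP-D3(BJ)/def2-SVP to B3LYP-D3(BJ)/6-31G(d)//B3LYP-D3(BJ)/def2-SVP the barrier, counted from the reactant at its lowest located minimum, moves by 0.8 kcal/mol: the two values count as about the same; both barriers are in electronic energy in the gas phase. A second basis set brings a 12.7 kcal/mol barrier above the reactant at its lowest located minimum, in electronic energy at B3LYP-D3(BJ)/def2-TZVP//B3LYP-D3(BJ)/def2-SVP in the gas phase, alongside a reaction energy of -36.3 kcal/mol between the reactant and the product, each at its lowest located minimum, in electronic energy at B3LYP-D3(BJ)/def2-TZVP//B3LYP-D3(BJ)/def2-SVP in the gas phase. From B3LYP-D3(BJ)/def2-SVP to B3LYP-D3(BJ)/def2-TZVP//B3LYP-D3(BJ)/def2-SVP the barrier, counted from the reactant at its lowest located minimum, moves by 0.7 kcal/mol: the two values count as about the same; both barriers are in electronic energy in the gas phase.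

A change of functional leads to a 13.3 kcal/mol barrier above the reactant at its lowest located minimum, in electronic energy at M06-2X/def2-TZVP//B3LYP-D3(BJ)/def2-SVP in the gas phase, alongside a reaction energy of -43.0 kcal/mol between the reactant and the product, each at its lowest located minimum, in electronic energy at M06-2X/def2-TZVP//B3LYP-D3(BJ)/def2-SVP in the gas phase. From B3LYP-D3(BJ)/def2-SVP to M06-2X/def2-TZVP//B3LYP-D3(BJ)/def2-SVP the barrier, counted from the reactant at its lowest located minimum, moves by 0.1 kcal/mol: the two values count as about the same; both barriers are in electronic energy in the gas phase. A third functional is then taken with two basis sets. The first of these single points yields a 12.0 kcal/mol barrier above the reactant at its lowest located minimum, in electronic energy at ωB97X-D/def2-SVP//B3LYP-D3(BJ)/def2-SVP in the gas phase, alongside a reaction energy of -46.5 kcal/mol between the reactant and the product, each at its lowest located minimum, in electronic energy at ωB97X-D/def2-SVP//B3LYP-D3(BJ)/def2-SVP in the gas phase. From B3LYP-D3(BJ)/def2-SVP to ωB97X-D/def2-SVP//B3LYP-D3(BJ)/def2-SVP the barrier, counted from the reactant at its lowest located minimum, falls by 1.4 kcal/mol; both barriers are in electronic energy in the gas phase. The second yields an 11.5 kcal/mol barrier above the reactant at its lowest located minimum, in electronic energy at ωB97X-D/def2-TZVP//B3LYP-D3(BJ)/def2-SVP in the gas phase, alongside a reaction energy of -45.1 kcal/mol between the reactant and the product, each at its lowest located minimum, in electronic energy at ωB97X-D/def2-TZVP//B3LYP-D3(BJ)/def2-SVP in the gas phase. From B3LYP-D3(BJ)/def2-SVP to ωB97X-D/def2-TZVP//B3LYP-D3(BJ)/def2-SVP the barrier, counted from the reactant at its lowest located minimum, falls by 1.9 kcal/mol; both barriers are in electronic energy in the gas phase.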